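I begin with what the forecaster had in front of it. It could see the structures, the bonds that change, the level and the medium. It could see no number of the calculation. I put the step down as drawn: `CN(C)C(=O)c1cccc(-[c:6]2[n:5][s:8][c:1](=O)[o:7]2)c1>>CN(C)C(=O)c1cccc([C:6]#[N+:5][S-:8])c1.O=[C:1]=[O:7]`. As drawn, from left to right, this step is a loss of carbon dioxide from a 1,3,4-oxathiazol-2-one to a nitrile sulfide.

I read the drawing before anything else. The ring of the reactant has five atoms. Going round it, C6 is bonded to N5, N5 to S8, S8 to C1, C1 to O7, and O7 back to C6. C1 also carries a carbonyl oxygen. C6 carries a benzene ring, and that ring holds the dimethylamide group meta to C6. Two bonds break: C6-O7 and S8-C1. C1-O7 rises to a double bond, so carbon dioxide leaves. C6-N5 rises to a triple bond in the other fragment. The drawing gives me no length and no energy. So what could someone make of it with nothing else?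

The forecaster reasoned that the release of a very stable small molecule would drive the step. It reasoned that the charge-separated nitrile sulfide would be a high-energy partner. The forecaster inferred a height for the barrier from those two pulls. Then it turned to the bonds. It argued that C6 would build triple-bond character to N5 as C6-O7 lengthened. It expected the aryl ring to conjugate with the developing nitrile. It expected S8-C1 to start longer and softer and to give up less on stretching. The forecaster guessed a stretched length for each bond from that. The forecaster pictured both bonds as substantially broken at the transition state and the fragments as still unrelaxed. It concluded that the transition state would be central.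

Now I go to the calculation and take one thing at a time. How far does each bond stretch? I take C6-O7. The ring begins with a C6-O7 distance of 1.37 Å at the reactant end of the path. The stretched bond reaches a C6-O7 distance of 2.06 Å at the transition state. The forecast of 1.95 Å for C6-O7 is 0.11 Å shorter than the calculated value and counts as a hit.

Then S8-C1. In the ring I read an S8-C1 distance of 1.79 Å at the reactant end of the path. The stretched bond stands at an S8-C1 distance of 2.17 Å at the transition state. The forecast of 2.25 Å for S8-C1 is 0.08 Å longer than the calculated value and counts as a hit.

Lengths alone do not tell me how far each bond has come, so I need a measure. Bond orders are Wiberg bond orders in the IAO basis and charges are IAO charges, at B3LYP-D3(BJ)/def2-SVP. How far have the two bonds come? The bond order of C6-O7 at the transition state, 0.27, is smaller than that of S8-C1, 0.55. For the two bonds that stay I read a bond order of 2.23 for C6-N5 at the transition state and a bond order of 1.53 for C1-O7. C6-O7 stands at 74% of its change in bond order, and S8-C1 stands at 48% of its change in bond order. The two breaking bonds have made 61% of their change in bond order on average. Along the path S8-C1 lags behind C6-O7. The path has a single stage. I note a synchronicity of 0.78 at the transition state. The blind forecast that the transition state would be central does not hold: this is a late transition state.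

Which atoms carry the shift of charge? I go atom by atom, each with its two ends. At sulfur I find S8 with a charge of 0.35 e at the reactant end of the path and S8 with a charge of 0.12 e at the transition state. For the ring oxygen I find O7 with a charge of -0.30 e at the reactant end of the path and O7 with a charge of -0.45 e at the transition state. The carbonyl carbon shows C1 with a charge of 0.37 e at the reactant end of the path and C1 with a charge of 0.51 e at the transition state. The carbon bearing the aryl ring shows C6 with a charge of 0.32 e at the reactant end of the path and C6 with a charge of 0.29 e at the transition state.

That leaves the energies. Unless something else is named, an energy here is an electronic energy at ωB97M-V/def2-TZVP on geometries from B3LYP-D3(BJ)/def2-SVP in the gas phase, and a barrier is counted from the reactant at its lowest located minimum. I set the two sides of the step against each other and get a reaction energy in electronic energy between the separate, relaxed molecules of the two sides at ωB97M-V/def2-TZVP//B3LYP-D3(BJ)/def2-SVP in the gas phase that comes to 22.2 kcal/mol. Then comes the climb itself. On the geometries optimised at B3LYP-D3(BJ)/def2-SVP, the saddle point's and those of the minima on both sides, the barrier in electronic energy above the reactant at its lowest located minimum in the gas phase comes to 33.4 kcal/mol at B3LYP-D3(BJ)/def2-SVP, 34.2 kcal/mol at B3LYP/6-31G(d), 37.4 kcal/mol at ωB97X-D/6-311+G(d,p), 40.2 kcal/mol at ωB97X-D/def2-TZVP and 40.6 kcal/mol at ωB97M-V/def2-TZVP. The blind forecast of 33.0 kcal/mol for the barrier in electronic energy above the reactant at its lowest located minimum at ωB97M-V/def2-TZVP//B3LYP-D3(BJ)/def2-SVP in the gas phase lies 7.6 kcal/mol under the calculated value.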